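Which bonds have to be made and broken in `C1CO[B:6]([CH2:4][CH:3]=[CH2:8])O1.CC[CH:9]=[O:5]>>CC[C@H:9]([CH2:8][CH:3]=[CH2:4])[O:5][B:6]1OCCO1`? Read the two sides against each other and you can list them: C8-C9 forms, B6-O5 forms, and C4-B6 breaks. That is two bonds made and one bond broken, but the list is still incomplete.

What happens to the rest of the allyl chain? On the left, C3 and C8 share the double bond and C4 is the methylene on boron. On the right, C3-C4 rises to a double bond and C8-C3 drops to a single bond, so the double bond has moved along the chain. C3 carries one hydrogen on both sides and keeps C4 and C8 as its neighbours.

Which end of the allyl group lands on C9? It is the end that carried no boron. Trace it and you see that C4 starts on boron and finishes as the terminal methylene of the alkene, while C8 starts as a terminal methylene and finishes between C9 and C3.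

Now look at the aldehyde. O5-C9 drops to a single bond, and C9, which carries a hydrogen, the ethyl group and O5, takes C8 as its fourth neighbour. As drawn, C9 is a stereocentre in the product.

And boron? B6 has three neighbours on both sides: it gives up C4, takes O5 and keeps its two ring oxygens. That ring of boron, two oxygens and two carbons has five atoms on both sides, and none of its bonds changes.

Now walk around the atoms that do change: B6, C4, C3, C8, C9, O5, and back to B6. At the saddle point these reacting atoms form a ring of six atoms, in the shape of a boat. How high is that saddle point?

No structure was relaxed in a solvent: each number there rests on single points at the gas-phase geometries and is set against the gas phase; energies are electronic, at B3LYP-D3(BJ)/def2-SVP, the barrier counted from the complex of the two partners; 0.5 kcal/mol or less counts as about the same. For this step the calculation gives a barrier of 14.4 kcal/mol in the gas phase. Acetonitrile lowers the barrier by 1.4 kcal/mol in the conductor-like model and lowers it by 1.1 kcal/mol in SMD. Toluene lowers the barrier by 0.7 kcal/mol in the conductor-like model and lowers it by 0.4 kcal/mol in SMD: the second counts as about the same as in the gas phase. Of the two solvents in the conductor-like model, acetonitrile gives the lower barrier, by 0.7 kcal/mol. Charges are IAO charges.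

The labelled atoms are the boron B6, the aldehyde oxygen O5, the aldehyde carbon C9 and the three allyl carbons C4, C3 and C8; at them C8-C9 and B6-O5 form, C4-B6 breaks, C3-C4 rises to a double bond, and C8-C3 and O5-C9 drop to single bonds. Signs aside, the labelled atoms bear 0.25 e less charge at the transition state than at the reactant end of the path. In every 100 steps computed alike whose labelled atoms bear over 0.10 e less charge, signs aside, at the transition state, acetonitrile in the conductor-like model lowers the barrier in 31, raises it in 33 and leaves it about the same in 36: this step belongs to the 31 with the lower barrier; in SMD acetonitrile lowers this step's barrier.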